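`OC([C@@H](CC(O)=O)c1cc([c:5]([OH:7])[c:10]([cH:2]1)-[c:1]1[cH:6]ccc([c:8]1[Cl:4])Cl)-c1[nH]c2ccc(cc2n1)/C(N)=N/[H])=O`

Look first at the bond C1-C10, which joins a dichlorinated ring to a phenol ring in this molecule: `OC([C@@H](CC(O)=O)c1cc([c:5]([OH:7])[c:10]([cH:2]1)-[c:1]1[cH:6]ccc([c:8]1[Cl:4])Cl)-c1[nH]c2ccc(cc2n1)/C(N)=N/[H])=O`. What happens here is the passage of two linked aromatic rings through a common plane. What sits beside that bond? Of the four atoms beside the axis, C6 bears a hydrogen, C8 bears a chlorine, C2 bears a hydrogen and C5 bears a hydroxy group. A second chlorine sits on the ring carbon next to C8. The phenol ring holds a benzimidazole on the carbon next to C5, and that benzimidazole carries an amidine group on its benzene ring. A chain with two carboxylic acid groups hangs from the carbon next to C2. Which atoms meet as the rings turn? In the flat form C8 lines up with C2, and C6 with C5. A second flat form, C8 beside C5, was left out. You will now set a forecast, made from the drawing alone, against a calculation. A neural network potential named OrbMol v2 yielded the energies and coordinates.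

The forecaster judged this flat form the kinder arrangement, as it kept chlorine away from oxygen. The forecaster took the chlorine contact as the main cost, reasoning that a large atom held in place by its neighbouring chlorine cannot easily bend away. The oxygen contact seemed milder to the forecaster, who pictured the hydroxyl hydrogen staying turned toward the benzimidazole nitrogen in a strong internal hydrogen bond, which left the oxygen lone pairs facing a polarised ring hydrogen in a contact that was weakly repulsive at worst and perhaps slightly attractive. The forecaster also supposed that the rings could relieve strain by splaying the angles at C1 and C10 while gaining some conjugation. All this led the forecaster to a moderate barrier, above that of a singly substituted biaryl and far below that of a locked one. For the start, the forecaster pictured strongly twisted rings, twisted more than in a simple monochloro biaryl on account of the added oxygen, yet short of perpendicular, as some conjugation survived.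

What did the calculation find? Follow the turn point by point. The twist about C1-C10 passes from about 65° in the starting form to 0° at the top of the barrier and to about 65° in the final form. The dihedral angle C8-C1-C10-C5 measures 180° at the top of the barrier. How did the forecast of the twist fare? The guess for the twist at the start, 66°, lay about 1° too wide. What happens to the bond itself and to the angle beside it? In the starting form C1-C10 is 1.49 Å, at the top of the barrier 1.52 Å, in the final form 1.49 Å. The angle C1-C10-C5 goes from 120° through 124° at the top of the barrier to 120°. And the contacts that the forecaster weighed? Where C8 passes C2, Cl4···H2 closes to 2.17 Å at the top of the barrier. Where C6 passes C5, H6···O7 closes to 1.88 Å at the top of the barrier. The potential was trained to match ωB97M-V in def2-TZVPD. Now you can read the energy of the path. The zero is the starting form, with gas-phase electronic energy. The path demands a climb of 14.9 kcal/mol to the saddle point. One initial conformer underlies the barrier. And the forecast of the barrier? The guess for the barrier, 8.0 kcal/mol, was 6.9 kcal/mol too low. Where does the path end? The end lies at 0.3 kcal/mol against the start, which counts as level.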